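Start with what the drawing puts on the reacting atoms: `C[C:9]([CH3:4])=[C:1](C)[N-:10][N+:3]#[C:8]c1cccc([N+](=O)[O-])c1>>C[C:9](=[CH2:4])/[C:1](C)=[N:10]\[N:3]=[CH:8]\c1cccc([N+](=O)[O-])c1`. On the left, C8 carries a phenyl ring with a nitro group meta to C8, and C8 is triply bonded to N3. N3 bears a formal positive charge, and its neighbour N10 bears a formal negative charge. What stands on the other side of N10? C1 stands there, carrying a methyl group and doubly bonded to C9. C9 carries two methyl groups, and the carbon of one of them, C4, holds H4. The step drawn here, read from left to right, is a [1,6] shift of hydrogen from a methyl group, cis to the dipole on the far carbon of the vinyl group, to the nitrile carbon of an N-vinyl nitrile imine, giving an azine. This shift is one of two rival steps of this nitrile imine, and this calculation does not show it to beat the other, ring closure to a 4H-pyrazole.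

Now read the right side, and you find a chain with no formal charges. It opens with a methylene end, C4, doubly bonded to C9, and C9 carries one methyl group. C1 has its methyl group and a double bond to N10, and N3 has a double bond to C8. C8 carries the former H4 and the phenyl ring with its nitro group. Which bond is new? H4-C8 forms. Which bond is gone? H4-C4 breaks, and H4 passes from C4 to C8. How many atoms lie between those two carbons? Four lie between them: C9, C1, N10 and N3. You can count hydrogens as well: C4 holds three on the left and two on the right, and C8 holds none on the left and one on the right. What becomes of the bonds along the chain? C4-C9 rises to a double bond, and C1-N10 rises to a double bond. C9-C1 drops to a single bond. N3-C8 is triple on the left and double on the right.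

The comparison is of electronic energies in the gas phase; both levels are run on one set of geometries, from B3LYP-D3(BJ)/def2-SVP; each reaction energy is taken between the reactant and the product, each at its lowest located minimum. This step's reaction energy reads -21.9 kcal/mol at B3LYP-D3(BJ)/def2-SVP and -23.8 kcal/mol at B3LYP-D3(BJ)/def2-TZVP, a shift of -1.9 kcal/mol. For this class (99 counted steps), the shift has a median of -1.4 kcal/mol, eight of ten from -1.9 kcal/mol to -0.7 kcal/mol; this step is among those counted and lies at the lower end of that span. For a further step of this class, the estimate of the reaction energy at B3LYP-D3(BJ)/def2-TZVP is the value at B3LYP-D3(BJ)/def2-SVP less 1.4 kcal/mol, give or take 0.7 kcal/mol, that span's farthest reach from its median; the margin is on the shift between the two levels alone, not on how accurate either level is. This step by the rule: -21.9 kcal/mol less 1.4 kcal/mol comes to -23.3 kcal/mol; the calculation at B3LYP-D3(BJ)/def2-TZVP has -23.8 kcal/mol, 0.5 kcal/mol away, inside the margin; without the median shift the two values lie 1.9 kcal/mol apart. On the same geometries the more reliable ωB97M-V/def2-TZVP gives this step a reaction energy of -31.3 kcal/mol.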